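Student: What barrier does this step have in two kinds of calculation, and what allowance belongs on a next step of its kind?

Tutor: Read the groups off the drawing: `C[C:2](O[N:4]=[C:9](N)N)=[O:5]>>C[C@:2]12O[N:4]1[C:9](N)(N)[O:5]2`. The bonds that change in this step: a carbon-nitrogen bond forms, a carbon-oxygen bond forms, a carbon-nitrogen double bond becomes a single bond and a carbon-oxygen double bond becomes a single bond; the members of its class, steps that start from one molecule, drawn from two public data sets and recomputed here, share this pattern. Of a structure only the changing bonds, and which of them have an atom in common, decide on membership; 8 non-hydrogen atoms is the largest member's size.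

The reactant is a hydroxyguanidine whose oxygen carries an acetyl group. C2 is the carbonyl carbon of that acetyl group: it bears a methyl group, the double bond to O5 and a single bond to the unlabelled oxygen that links it to N4. N4 bears that same oxygen and a double bond to C9. C9 is the guanidine carbon and bears two amino groups. The linking oxygen thus stands between the carbonyl group and the carbon-nitrogen double bond. In this step C2-N4 forms, C9-O5 forms, C2-O5 drops to a single bond and C9-N4 drops to a single bond. The product has two new rings that share the C2-N4 bond: a three-membered ring of C2, the linking oxygen and N4, and a four-membered ring of C2, N4, C9 and O5. C2 now bears four single bonds, to the methyl group, the linking oxygen, N4 and O5, and is drawn as a stereocentre. C9 bears its two amino groups, N4 and O5.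

Gas phase, electronic energies, barriers from the minimum at the reactant end of the path; the geometries come from B3LYP-D3(BJ)/def2-SVP. 54.6 kcal/mol at B3LYP/def2-SVP, 53.8 kcal/mol at B3LYP-D3(BJ)/def2-SVP: this step's barrier moves by -0.8 kcal/mol between the two. For that change the class's median is -0.1 kcal/mol over 36 steps computed alike; eight of ten lie between -0.9 kcal/mol and +0.3 kcal/mol; this step lies inside that span. In the median the class hardly moves, by -0.1 kcal/mol: what matters is the allowance; take the barrier at B3LYP/def2-SVP of a next step computed alike and add the median of its class; the barrier at B3LYP-D3(BJ)/def2-SVP should lie within 0.8 kcal/mol of that: it held in eight of ten or more of these steps. With nothing added this step's barrier at B3LYP/def2-SVP lies 0.8 kcal/mol from the one at B3LYP-D3(BJ)/def2-SVP; the class's median brings it to 54.5 kcal/mol, which is 0.7 kcal/mol off: within the allowance. This step is one of the 36 steps counted.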